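The bonds to be made and broken, named by their labels, stand in the drawn step `C[CH:5](C)[CH2:4][N:8]([CH:6]=O)[NH2:1]>>[H]/[N:1]=[N+:8](\[CH:6]=O)[CH2-:4].C[CH2:5]C`. The steps of one class all share one pattern of changing bonds between the same elements; in this step a carbon-hydrogen bond forms, a carbon-carbon bond breaks, a hydrogen-nitrogen bond breaks and a nitrogen-nitrogen single bond becomes a double bond; the members are steps that start from one molecule, taken from a public data set and computed anew. Membership goes by the changing bonds and by which of them share an atom, not by what else the molecule bears; the largest member has 10 non-hydrogen atoms. By label, C5-H1 is the new bond, C5-C4 and N1-H1 are lost, and N8-N1 rises to a double bond. The single reactant, `C[CH:5](C)[CH2:4][N:8]([NH2:1])[CH:6]=O`, is a hydrazine derivative with three groups on N8: the amino nitrogen N1, the formyl carbon C6 and the methylene carbon C4. N1 carries two hydrogens, and H1 is the one that takes part in the step. C4 carries two hydrogens and links N8 to C5, a branching carbon with two methyl groups and one hydrogen of its own. The reactant bears no formal charge on any atom. Loss of C5-C4 separates it into two molecules. The one holding C5 is propane, `C[CH2:5]C`, in which C5 bears both methyl groups, its own hydrogen and the former H1. The other, `[H]/[N:1]=[N+:8](/[CH2-:4])[CH:6]=O`, has its new double bond between N1 and N8: N1 now bears one hydrogen, N8 a positive formal charge, and C4, a methylene end, a negative formal charge. At the saddle point, five of the six named atoms form a ring and the remaining one lies outside it. One level throughout, B3LYP-D3(BJ)/def2-SVP, geometries and harmonic frequencies included; 298.15 K, an ideal gas at 1 atm; in this class one molecule passes through the saddle point; each barrier is taken from the minimum at the reactant end of the path. Zero-point energy, thermal enthalpy and entropy all change on the way up; the first two changes, and minus the temperature times the third, make the electronic barrier a free energy of activation. In electronic energy the barrier is 84.2 kcal/mol, in free energy 79.0 kcal/mol: this step's correction comes to -5.2 kcal/mol. Among 51 steps of this class the correction runs from -6.5 kcal/mol to -4.6 kcal/mol in four cases of five, with -5.5 kcal/mol as its median; the step told here lies inside that range. With only the electronic barrier of a further step in hand: take off 5.5 kcal/mol, keep 1.0 kcal/mol as margin; at least four of five counted steps lay inside. Here: 84.2 kcal/mol less 5.5 kcal/mol leaves 78.7 kcal/mol, against 79.0 kcal/mol computed: 0.3 kcal/mol apart, inside the margin. This step's electronic barrier is better taken from ωB97M-V/def2-TZVP, which on the same geometries gives 93.0 kcal/mol.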